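The forecaster could see the two structures, the bonds that change, the level, the medium and what was asked. It could see no number of any calculation.

The reaction as drawn is `C[C:2]1=[CH:5][CH:8]=[CH:9]CC1.CC(=O)[C:6]#[CH:7]>>CC(=O)[C:6]1=[CH:7][C@:2]2(C)CC[C@H:9]1[CH:8]=[CH:5]2`.

As drawn, from left to right, this step is a Diels-Alder reaction with an alkyne as the dienophile.

Turning an acyl group about its bond to the alkyne carbon can give more than one saddle point, and only one of them is given here, so its barrier is not shown to be the lowest; in a check of twelve reactions of ester and ketone alkynes (b3lyp-d3bj with def2-svp, three starts each, one group turned) two or three were found, the next about as high as the lowest on ten.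

Which atoms take part? Partner A is `C[C:2]1=[CH:5][CH:8]=[CH:9]CC1`, which bears C2, C5, C8 and C9, and partner B is `[CH:7]#[C:6]C(C)=O`, which bears C6 and C7. In partner A, C2 carries a methyl group and is double-bonded to C5, C8 is double-bonded to C9, and a single bond joins C5 to C8. Two methylene groups link C9 back to C2, which closes a six-membered ring. In partner B, C6 carries an acetyl group and is triple-bonded to C7, which carries a hydrogen. As drawn, C2-C7 and C9-C6 form, so two new bonds join the partners. C2-C5 and C8-C9 each drop to a single bond, C5-C8 rises to a double bond, and C7-C6 goes from triple to double.

What might the new bonds look like at the transition state? The forecaster reasoned that the acetyl group on C6 would draw density out of the alkyne and make C7 the most electron-poor site. It reasoned that the methyl group on C2 would push density into the diene. The forecaster expected a polarized pairing, with the two new bonds unequal at the transition state. The bond to C7 should normally be the further advanced. The forecaster thought that the methyl group on C2 would push that contact outward. It expected these two effects to offset in rough measure, and it expected C2-C7 to stay somewhat shorter than C9-C6. Both should be only partly formed.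

How high might the barrier be? The forecaster judged that a stiff alkyne would push the barrier up. It thought that the locked diene, the methyl donor and the conjugated ketone would pull the barrier down. The forecaster reasoned from these opposing pulls to a figure for the barrier.

Where on the path might the transition state stand? The forecaster expected a strongly exothermic step because two sigma bonds would form from pi bonds. It expected a central transition state, midway along the path, with the new bonds still long.

Now to the calculation, and to the cost of reaching the saddle point. The setting, unless another is named: electronic energy, ωB97X-D/def2-TZVP//B3LYP-D3(BJ)/def2-SVP, the gas phase, with a barrier measured from the separated molecules.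

Splitting the climb into its shares, the 18.6 kcal/mol of electronic energy to distort partner A, the 10.8 kcal/mol of electronic energy to distort partner B and the electronic interaction energy of -19.5 kcal/mol between them add up to the barrier of 9.9 kcal/mol in electronic energy above the separated molecules at B3LYP-D3(BJ)/def2-SVP in the gas phase. The electronic distortion energy of partner A at B3LYP-D3(BJ)/def2-SVP in the gas phase, 18.6 kcal/mol, is larger than that of partner B, 10.8 kcal/mol.

The main figure for the climb is an 18.4 kcal/mol barrier at ωB97X-D/def2-TZVP//B3LYP-D3(BJ)/def2-SVP in the gas phase, in electronic energy, above the separated molecules. The blind forecast of 19.0 kcal/mol for the barrier in electronic energy above the separated molecules at ωB97X-D/def2-TZVP//B3LYP-D3(BJ)/def2-SVP in the gas phase turned out 0.6 kcal/mol too high, which counts as a hit.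

For the whole step the calculation has a reaction energy of -54.5 kcal/mol at ωB97X-D/def2-TZVP//B3LYP-D3(BJ)/def2-SVP in the gas phase, in electronic energy, between the separate, relaxed molecules of the two sides.

How long are the two new bonds at the saddle point? The optimised structure has C2-C7 at 2.07 Å at the transition state. The forecast of 2.22 Å for C2-C7 turned out 0.15 Å too long, which counts as a hit.

The other new bond stands as C9-C6 at 2.50 Å. The forecast of 2.32 Å for C9-C6 turned out 0.18 Å too short.

The finished molecule has C2-C7 at 1.52 Å at the product end of the path and C9-C6 at 1.52 Å.

How far have the bonds come by the saddle point? The bond orders are of Wiberg's kind, in the IAO basis and the charges are IAO charges, at B3LYP-D3(BJ)/def2-SVP. C2-C7 has made 40% of its change in bond order at the transition state, and C9-C6 has made 20% of its change in bond order.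

The bonds that were there from the start have moved as well. Within the diene carbons the saddle point shows C5-C8 with a bond order of 1.35, C2-C5 with a bond order of 1.40 and C8-C9 with a bond order of 1.56. Between the alkyne carbons stands C7-C6 with a bond order of 2.40.

What has happened to the charge of the partners? Partner A has given up 0.19 e of charge at the transition state, and partner B has taken up 0.19 e of charge at the transition state.

What remains is the course of the path and the place of the saddle point on it. Along the path the bonds change in one stage. C2-C7 is further along than C9-C6 at the transition state. On average the two forming bonds stand at 30% of their change in bond order at the transition state. The blind forecast that the transition state would be central does not hold: the transition state is early.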